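`C[S@@:6](=[O:3])[CH2:4][CH2:8]C=O>>C[S:6][OH:3].O=C[CH:8]=[CH2:4]`

`C[S@@:6](=[O:3])[CH2:4][CH2:8]c1ccccc1F>>C[S:6][OH:3].Fc1ccccc1[CH:8]=[CH2:4]`

Read from left to right, both reactions drawn here are of one class: each is a sulfoxide syn elimination.

The single change between the two structures is the group on C8: a formyl group in the formyl member, a 2-fluorophenyl group in the 2-fluorophenyl member. The remainder of each reactant is common to both: the sulfur S6 carries a methyl group and the oxygen O3, and a two-carbon chain runs from S6 through C4 to C8. The formyl member is therefore an aldehyde as well as a sulfoxide, with the carbonyl carbon bonded to C8. In the 2-fluorophenyl member, one carbon of a benzene ring is bonded to C8, and the fluorine stands on the adjacent ring carbon. In both reactions the bond H8-O3 forms, while H8-C8 and C4-S6 break, S6-O3 drops to a single bond, and C8-C4 rises to a double bond. The varied group stands directly on a reacting atom, C8, which gives up H8 and becomes one end of that double bond; the group's own bond to C8 is drawn unchanged. Each reaction gives methanesulfenic acid, with S6 bearing the methyl group and O3, and the former H8 on O3. The second product is an alkene: propenal from the formyl member, and the styrene with fluorine beside the vinyl group from the 2-fluorophenyl member.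

The energies in both media rest on the geometries optimised in the gas phase; the zero of both barriers is the reactant at its lowest located minimum; the barriers are given in electronic energy, all of them at B3LYP-D3(BJ)/def2-SVP; which barrier is the lower is said only for gaps over 1.0 kcal/mol. For the formyl member the barrier in the gas phase is 13.7 kcal/mol, for the 2-fluorophenyl member it is 24.5 kcal/mol; the formyl member's is the lower by 10.8 kcal/mol. In a conductor-like polarizable continuum model of acetonitrile, the formyl member has a barrier of 15.5 kcal/mol and the 2-fluorophenyl member one of 25.1 kcal/mol, a gap of 9.6 kcal/mol with the formyl member as the lower. Set against the gas phase, the conductor-like model of acetonitrile moves the formyl member's barrier by +1.8 kcal/mol and the 2-fluorophenyl member's by +0.6 kcal/mol: the gap (the 2-fluorophenyl member's barrier less the formyl member's) goes from +10.8 kcal/mol to +9.6 kcal/mol and so moves by 1.2 kcal/mol. For the 74 pairs counted in this class, which 69 reactions make up, by size, the median move is 1.8 kcal/mol for a barrier and 0.5 kcal/mol for a gap, and eight gaps of ten move by 1.5 kcal/mol or less; where the gap is called in the gas phase, in 59 pairs, the order holds in the conductor-like model of acetonitrile in 53, turns in 2 and is too close to call in 4; this pair is among those counted. Where a further pair of the class comes in, what the gap is in the gas phase serves as the estimate in the conductor-like model of acetonitrile, and eight of ten stay within 1.5 kcal/mol of that; a barrier by itself moves by 1.8 kcal/mol in the median, at least twice as far as a gap (0.5 kcal/mol); what is counted is what the change of medium does to a pair's gap, not the error of the continuum model. This pair's own move of the gap, 1.2 kcal/mol, lies within the 1.5 kcal/mol that covers eight cases of ten; the pair's order holds: the formyl member has the lower barrier in the gas phase and in the conductor-like model of acetonitrile.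

How often such an estimate holds was counted on some computed cases of the class; for further cases it may hold less often.

A basis as small as def2-SVP describes oxidised sulfur poorly. B3LYP-D3(BJ)/def2-SVP puts the gas-phase barriers too low: on the same geometries ωB97M-V/def2-TZVP gives 22.2 kcal/mol for the formyl member and 35.1 kcal/mol for the 2-fluorophenyl member.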